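What could the forecaster see, and what was hidden from it? It saw the two drawn structures, `C[CH:8](CN)[C:7]#[N:6]` and `C[CH:8](CN)[N+:6]#[C-:7]`, the list of bonds that change, and the method to be used. It saw no energy, no length and no bond order. The drawing says this much to anyone. C8 bears a methyl group, an aminomethyl group and the cyano group. In the reactant the cyano group hangs on C8 by its carbon, C7. In the product it hangs there by its nitrogen, N6, with a formal positive charge on N6 and a formal negative charge on C7. C8-C7 breaks. C8-N6 forms. Everything else in the skeleton stays as drawn.

How does one get from that to numbers? The forecaster pictured C8 sliding from one end of the cyano group to the other in a single shift. It reasoned that C8 would bridge C7 and N6 in a triangle at the top of the path, and that both changing bonds should be stretched there. The forecaster thought that the cyano fragment would carry some negative charge and C8 some positive charge. It reasoned that the branching at C8 should ease the climb somewhat. The forecaster argued that such a shift would be costly all the same. It judged the new bond to nitrogen to be the weaker one, and it judged the product to be the less stable isomer. From that the forecaster concluded that the barrier should be high, and that the transition state should lean toward the product side.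

What has to be known before anything else? Whether there is one saddle point to talk about at all. In the calculation, the path runs in one stage.

Next, the geometry at that saddle point. The forming bond needs an end point to be set against, and the optimised product has C8-N6 measuring 1.43 Å at the product end of the path. At the top of the path the same pair of atoms appears with C8-N6 measuring 1.89 Å at the transition state. On this distance, the forecast of 1.90 Å for C8-N6 was 0.01 Å too long, which counts as a hit.

And the bond that has to go? The starting structure has C8-C7 measuring 1.47 Å at the reactant end of the path. The saddle point has C8-C7 measuring 1.90 Å at the transition state. The forecast of 2.00 Å for C8-C7 was 0.10 Å too long, which counts as a hit.

Lengths alone do not tell how much bonding is left. A second measure is needed, and its definition comes with it: the bond orders are of Wiberg's kind, in the IAO basis and the charges are IAO charges, at B3LYP-D3(BJ)/def2-SVP. The optimised saddle point carries a bond order of 0.44 for C8-N6 at the transition state and a bond order of 0.45 for C8-C7.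

What do the charges on the three reacting atoms do between the two points? For the cyano carbon the computed values are a charge of 0.12 e on C7 at the reactant end of the path and a charge of -0.11 e on C7 at the transition state. The migrating carbon goes from a charge of -0.12 e on C8 at the reactant end of the path to a charge of 0.05 e on C8 at the transition state. The nitrogen has a charge of -0.24 e on N6 at the reactant end of the path and a charge of -0.23 e on N6 at the transition state.

How high is the climb? An energy means something only with its convention, which applies from here on: barriers are counted from the minimum at the reactant end of the path; unless something else is named they are given in electronic energy, in the gas phase, at ωB97M-V/def2-TZVP//B3LYP-D3(BJ)/def2-SVP. The two end points of the path are separated by a reaction energy in electronic energy between the minima at the two ends of the path at ωB97M-V/def2-TZVP//B3LYP-D3(BJ)/def2-SVP in the gas phase that comes to 18.8 kcal/mol. How much does the barrier depend on the functional? The geometry method itself yields a barrier in electronic energy above the minimum at the reactant end of the path at B3LYP-D3(BJ)/def2-SVP in the gas phase that comes to 62.1 kcal/mol. A second functional on the same geometries returns a barrier in electronic energy above the minimum at the reactant end of the path at M06-2X/def2-TZVP//B3LYP-D3(BJ)/def2-SVP in the gas phase that comes to 58.0 kcal/mol. The third, the one that was asked for, leaves a barrier in electronic energy above the minimum at the reactant end of the path at ωB97M-V/def2-TZVP//B3LYP-D3(BJ)/def2-SVP in the gas phase that comes to 57.2 kcal/mol. Against that value, the blind forecast of 60.0 kcal/mol for the barrier in electronic energy above the minimum at the reactant end of the path at ωB97M-V/def2-TZVP//B3LYP-D3(BJ)/def2-SVP in the gas phase was 2.8 kcal/mol too high.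

One question is left: where along the path does the saddle point stand? Counted bond by bond, C8-N6 stands at 44% of its change in bond order at the transition state, and C8-C7 stands at 58% of its change in bond order. For the pair as a whole, on average the two forming and breaking bonds stand at 51% of their change in bond order. As to the position, the blind forecast that the transition state would be late does not hold: the saddle point is central.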